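Take the step as drawn: `O=C1C=C(Br)C(=O)[CH:7]=[CH:8]1.C[C:6](=[O:4])[O:3][OH:1]>>O=C1C=C(Br)C(=O)[C@@H:7]2[C@H:8]1[O:1]2.C[C:6]([OH:4])=[O:3]`. What sits on the reacting carbons? C7 and C8 are the two ends of a ring double bond, and each carries one hydrogen. C7 is bonded to a ring carbonyl carbon, and C8 is bonded to the other ring carbonyl carbon. Where is the bromine, then? It stands on neither C7 nor C8. The quinone is a six-membered ring with two carbonyl groups and two carbon-carbon double bonds, and the bromine sits on the ring double bond that stays intact. Its carbon is bonded to the carbonyl carbon that also holds C7. On the side of C8, the matching ring carbon carries a hydrogen.

And the partner? You are looking at peracetic acid, with a methyl group on C6. C6 carries O4 by a double bond and O3 by a single bond. O3 is joined to O1, and O1 carries H1.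

As drawn, from left to right, this step is an epoxidation of an alkene by a peracid (the Prilezhaev reaction).

So what has to change? Start with O1, the atom that changes partners. O1-O3 breaks, and O1-H1 breaks. C8-O1 forms, and C7-O1 forms, so O1 ends up bridging the two ring carbons. H1 does not stay with O1: H1-O4 forms. Count them, and you have three bonds that form and two that break.

What happens to the bonds that remain? C8-C7 drops to a single bond. On the other side, C6-O4 drops to a single bond and O3-C6 rises to a double bond. All of these changes belong to the same step.

What do you have at the end? The quinone has become an epoxide, with a three-membered ring fused to the six-membered ring. C7 and C8 keep their hydrogens and their carbonyl neighbours. The bromine and its ring double bond stand as they did in the reactant. The peracid has become acetic acid: the methyl group stays on C6, the former H1 now sits on O4, and O3 is the carbonyl oxygen.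

A bond's progress is the share made of its change in Wiberg bond order from end to end of the path; the energies, electronic, in the gas phase, at B3LYP-D3(BJ)/def2-SVP, count from the complex of the two partners. The barrier comes to 27.7 kcal/mol, the reaction energy to -43.2 kcal/mol. The saddle point has C8-O1 at 1.95 Å (bond order 0.38), C7-O1 at 2.00 Å (bond order 0.36), H1-O4 at 1.43 Å (bond order 0.26), O1-H1 at 1.07 Å (bond order 0.60) and O1-O3 at 1.88 Å (bond order 0.48). There the several forming and breaking bonds have come 37% of their way on the mean; in its class, 120 steps computed alike, the median is 28% and eight of ten lie between 23% and 32%: this step lies over the upper end of that span. These steps split at their median reaction energy, -52.6 kcal/mol: the more downhill half has its saddle points at a median of 27%, the other half at 29%: in this class the bonds have come less far at the saddle points of the more downhill steps; this step is of the less downhill half. Taken class by class, 87 classes computed alike: the classes' saddle points lie at a median of 27% in the third with the most downhill median reaction energies (-107.9 kcal/mol to -31.5 kcal/mol), 39% in the middle third, 51% in the third at the uphill end (-9.5 kcal/mol to +39.7 kcal/mol); this step's class, at -52.6 kcal/mol, belongs to the first third; for related steps textbooks know this direction, the more downhill the earlier the saddle point, as the Hammond postulate. Eight of ten or more of the steps of this step's class keep within 5 points of its median; allow for as much on a next step of the class; less far the more downhill that next step is.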